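One bond has to be made and one broken in `CCC[C:9]([N-:8][N+:7]#[C:10]C)=[C:4](C)[CH3:3]>>CCC/[C:9](=[N:8]/[N:7]=[CH:10]/C)[C:4](C)=[CH2:3]`: H3-C10 forms and H3-C3 breaks. The step drawn here, read from left to right, is a [1,6] shift of hydrogen from a methyl group, cis to the dipole on the far carbon of the vinyl group, to the nitrile carbon of an N-vinyl nitrile imine, giving an azine. This shift is one of two rival steps of this nitrile imine, and this calculation does not show it to beat the other, ring closure to a 4H-pyrazole.

The reactant `C[C:10]#[N+:7][N-:8][C:9](CCC)=[C:4](C)[CH3:3]` is an open chain with formal charges on two neighbouring nitrogens: N8 carries the negative charge and N7 the positive one. The dipole runs over N8, N7 and C10. N7 is triply bonded to C10, and C10 bears a methyl group. N8 is singly bonded to C9, which carries a propyl group and is doubly bonded to C4; these two carbons are the vinyl group. C4 bears two methyl groups, and one of them is C3, the carbon that gives up H3. The chain linking C3 to C10 runs through C4, C9, N8 and N7. In the azine `[CH2:3]=[C:4](C)/[C:9](CCC)=[N:8]\[N:7]=[CH:10]\C`, C10 bears the former H3 beside its methyl group, and N7-C10 is a double bond where the triple bond stood. C9-N8 rises to a double bond, C4-C9 drops to a single bond, and C3-C4 rises to a double bond, leaving C3 as a methylene end.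

Both barriers are electronic energies in the gas phase, counted from the reactant at its lowest located minimum, on geometries from B3LYP-D3(BJ)/def2-SVP. This step's barrier is 24.8 kcal/mol at B3LYP/def2-SVP and 23.6 kcal/mol at B3LYP-D3(BJ)/def2-SVP: it moves by -1.2 kcal/mol. That move has a median of -2.5 kcal/mol in its class (99 steps computed alike) and runs from -3.3 kcal/mol to -0.9 kcal/mol in eight of ten: this step lies inside that span. The barrier at B3LYP-D3(BJ)/def2-SVP of a next step computed alike is estimated by its barrier at B3LYP/def2-SVP with the class's median added, give or take 1.6 kcal/mol: eight of ten or more of the steps counted came within the allowance. The bare distance between this step's two barriers is 1.2 kcal/mol; the sum with the median, 22.3 kcal/mol, is 1.3 kcal/mol off, within the allowance; for this one step adding the median widens the miss. This step does not belong to the 99 steps counted.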